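The bonds that have to be made in `CCOC(=O)[C:2](=[O:10])[CH:1]=[C:8]=[O:7].FC(F)(F)[CH:3]=[O:6]>>CCOC(=O)[C:2]1=[CH:1][C:8](=[O:7])[O:6][C@H:3](C(F)(F)F)[O:10]1` are O10-C3 and C8-O6. The step drawn here, read from left to right, is a [4+2] cycloaddition of an alpha-oxoketene with a carbonyl compound to a 1,3-dioxin-4-one. On the left, one molecule holds a chain of four atoms, O10, C2, C1 and C8: O10 is the oxygen of a ketone carbonyl at C2, C2 also bears the ethyl ester group, C1 carries a single hydrogen, and C8 is the ketene carbon with O7 on it. The other molecule brings the carbonyl group C3 and O6, with a hydrogen and the trifluoromethyl group on C3. O10 reaches C3 and O6 reaches C8, so the two ends of the chain are bridged by C3 and O6. The product has a six-membered ring.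

As for what is broken, no pair of atoms joined on the left is parted on the right, yet the drawn bonds are rearranged: C3-O6 drops to a single bond, O10-C2 drops to a single bond, C1-C8 drops to a single bond, and C2-C1 rises to a double bond. In the drawn product, C3 stands between O6 and O10 and is the one stereocentre, and C8 holds O7 as a carbonyl oxygen outside the ring.

Two conventions apply from here on. Bond orders are Wiberg bond orders in the IAO basis. Barriers are counted from the complex of the two partners; unless something else is named they are given in electronic energy, in the gas phase, at B3LYP-D3(BJ)/def2-SVP. What remains open is where the saddle point sits, how high it stands and how far the changing bonds have come there.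

Where does the transition state lie? The transition state lies at 44% of the stretch of the path in which the bonds change. How do O10-C3 and C8-O6 stand at that place? At 44% of the stretch of the path in which the bonds change the electronic energy at B3LYP-D3(BJ)/def2-SVP in the gas phase is 3.9 kcal/mol above the complex of the two partners, with O10-C3 at 1.97 Å (bond order 0.30), C8-O6 at 2.07 Å (0.21). How high is the barrier that the atoms have to pass? The calculation gives a barrier of 3.9 kcal/mol in electronic energy above the complex of the two partners at B3LYP-D3(BJ)/def2-SVP in the gas phase, set beside a barrier of 7.0 kcal/mol in electronic energy above the complex of the two partners at ωB97M-V/def2-TZVP//B3LYP-D3(BJ)/def2-SVP in the gas phase. How far have the bond changes come at this saddle point? Judged by how far the bond changes have come at the transition state, 25% on average (under 40% early, over 60% late), the transition state is early; the per cent of the stretch says where it lies on the way, which is another measure. The path runs in one stage.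

The atoms to watch once more are O10, C3, C8 and O6. At 98% of the stretch of the path in which the bonds change the electronic energy at B3LYP-D3(BJ)/def2-SVP in the gas phase is 19.5 kcal/mol below the complex of the two partners, with O10-C3 at 1.46 Å (bond order 0.89), C8-O6 at 1.44 Å (0.89). The point at 98% of that stretch is not the path's end: its energy stands 5.7 kcal/mol above the minimum at the product end of the path. In the calculation the step has a reaction energy of -25.2 kcal/mol in electronic energy between the minima at the two ends of the path at B3LYP-D3(BJ)/def2-SVP in the gas phase.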